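`c1ccc([S@:6]([CH2:2][CH:4]=[CH2:3])=[O:8])nc1`

Ring of five atoms to keep in view: S6, C2, C4, C3 and O8, in `c1ccc([S@:6]([CH2:2][CH:4]=[CH2:3])=[O:8])nc1>>c1ccc([S:6][O:8][CH2:3][CH:4]=[CH2:2])nc1`. The reactant is an allylic sulfoxide, drawn with a defined configuration at sulfur. S6 carries O8 by a double bond, the allyl chain through its methylene carbon C2, and a pyridine ring through the ring carbon right next to the ring nitrogen. Along the chain, C2 is joined to C4, the middle carbon, and C4 is double-bonded to C3, the terminal methylene carbon. The allyl part has no substituent: C2, C4 and C3 bear only hydrogens. In this one step, C3-O8 forms, joining the oxygen to the far end carbon of the chain, and C2-S6 breaks, freeing the near end from sulfur. C3-C4 drops to a single bond, C4-C2 rises to a double bond, and S6-O8 drops to a single bond. New in the product: O8 links S6 to C3, S6 holds only O8 and the pyridine ring, C3 is a methylene bonded to oxygen, and C2 is now the terminal methylene of the alkene. Of this reaction's class 32 reactions are computed by us and summarised on a card (the numbers of one class's reactions, counted together); each is, as drawn, a [2,3]-sigmatropic rearrangement of an allylic sulfoxide or selenoxide (the Mislow-Evans type); without exception they start from an allyl methyl sulfoxide with a group on the middle carbon or an (E) group on the far end carbon of the allyl part, or a sulfoxide with an unsubstituted allyl group and a carbon group other than methyl on sulfur; each holds 11 to 15 non-hydrogen atoms in all. The setting: electronic energy, ωB97M-V/def2-TZVP//B3LYP-D3(BJ)/def2-SVP, the gas phase; a barrier is measured from the minimum at the reactant end of the path. 24.4 kcal/mol is the card's median barrier, and 23.0 kcal/mol to 26.3 kcal/mol holds eight of ten of its barriers. As an estimate for a member left out, the median of the others has a mean absolute error of 1.3 kcal/mol; for 81% of the members it lies within two kcal/mol. This reaction's own estimate, made without it, is 24.5 kcal/mol. The barrier that the calculation finds for this reaction is 24.1 kcal/mol. That lies inside the span of the card's middle eight tenths. The estimate stands 0.4 kcal/mol too high, which is smaller than the 1.3 kcal/mol that the card errs by on the mean. At the saddle point, C3-O8 measures 2.03 Å to 2.13 Å in eight of ten of the card's reactions, 2.06 Å by the card's estimate and 2.11 Å in the calculation; C2-S6 measures 2.44 Å to 2.61 Å in eight of ten of the card's reactions, 2.48 Å by the card's estimate and 2.48 Å in the calculation.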